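Which bonds have to be made and which broken in `FC(F)(F)/[CH:4]=[CH:8]/COC/[CH:1]=[CH:9]/[CH:5]=[CH2:7]>>FC(F)(F)[C@H:4]1[CH2:7][CH:5]=[CH:9][C@H:1]2COC[C@@H:8]21`? The step drawn here, read from left to right, is an intramolecular Diels-Alder reaction. Two bonds form, C7-C4 and C1-C8. No bond breaks outright. Now read the reactant along its chain, which is open, with no ring anywhere. At one end you have a terminal methylene carbon, C7, double-bonded to C5. C5 is singly bonded to C9, and C9 is double-bonded to C1. That is the diene, four carbons long, with C7 at its free end and C1 at the end that carries the tether. What hangs on C1? A methylene group, then an ether oxygen, then a second methylene group, and that second methylene group is attached to C8. C8 is double-bonded to C4, and these two carbons are the dienophile. C4 bears the trifluoromethyl group and one hydrogen; C8 bears the tether and one hydrogen. So the two reacting parts belong to one molecule, joined through three atoms, and you can pair off the reacting ends: C7 with C4, C1 with C8. What becomes of the double bonds? C7-C5 drops to a single bond, C9-C1 drops to a single bond, and C4-C8 drops to a single bond, while C5-C9 rises to a double bond. In the product you have two new rings sharing the new C1-C8 bond: a six-membered carbocycle with its one double bond, and a five-membered ring holding the oxygen. C4 now bears the trifluoromethyl group beside the methylene carbon C7, and C1, C4 and C8 are stereocentres as drawn. Electronic energies in the gas phase, barriers from the reactant at its lowest located minimum; both levels on geometries from B3LYP-D3(BJ)/def2-SVP. Between B3LYP-D3(BJ)/def2-SVP and B3LYP-D3(BJ)/def2-TZVP this step's barrier moves by +3.4 kcal/mol: from 21.5 kcal/mol to 24.9 kcal/mol. Eight of ten of the 329 steps of its class computed alike show a move between +1.6 kcal/mol and +4.2 kcal/mol, with a median of +2.9 kcal/mol: this step lies inside that span. In eight of ten or more of these steps the class's median, added to the barrier at B3LYP-D3(BJ)/def2-SVP, gave the barrier at B3LYP-D3(BJ)/def2-TZVP to within 1.3 kcal/mol: on a next step of the class computed alike allow for that much. For this step too the sum came within the allowance: 24.4 kcal/mol, 0.5 kcal/mol from its barrier at B3LYP-D3(BJ)/def2-TZVP.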